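A: Take `Cc1cc[c:7]([O:8]/[CH:2]=[N:5]/C)nc1>>Cc1cc[c:7]([N:5](C)[CH:2]=[O:8])nc1`. C7 is a carbon of the pyridine ring: it stands next to the ring nitrogen and carries O8.

B: And the methyl group on that ring?

A: It stands para to C7, so it is bonded to none of the labelled atoms. The ring has six atoms, five carbons and one nitrogen, and it appears unchanged on both sides of the arrow, methyl group included.

B: What lies at the other end of the oxygen?

A: O8 is bonded to C7 on one side and to C2 on the other. C2 carries one hydrogen and a double bond to N5, and N5 carries a methyl group of its own.

B: So in the reactant N5 has two neighbours, C2 and that methyl group, and it reaches the ring through C2 and O8.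

A: Yes, and the product gives N5 a third neighbour. There N5 carries the methyl group, C2 and C7, and C2 is the carbon of a formyl group with O8 as its oxygen.

B: Which bonds does that ask for, read from the two drawings?

A: C7-N5 forms and C7-O8 breaks. The pyridine ring passes from the oxygen to the nitrogen.

B: And the two bonds at C2?

A: O8-C2 rises to a double bond, and C2-N5 drops to a single bond. C2 keeps its hydrogen and N5 keeps its methyl group, so no bond to hydrogen changes anywhere in the step.

B: Then O8 ends up bonded to C2 alone. How high is the barrier to this rearrangement?

A: Energies are electronic, at B3LYP-D3(BJ)/def2-SVP; the barrier is counted from the minimum at the reactant end of the path; each number in a solvent rests on single points at the gas-phase geometries and is set against the gas phase; 0.5 kcal/mol or less counts as about the same.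

B: For this step the calculation finds a barrier of 39.6 kcal/mol in the gas phase.

A: In the conductor-like model acetonitrile lowers the barrier by 0.6 kcal/mol and toluene lowers it by 0.3 kcal/mol: the second counts as about the same as in the gas phase.

B: In SMD acetonitrile lowers the barrier by 0.9 kcal/mol and toluene lowers it by 1.0 kcal/mol.

A: Between the conductor-like model and SMD the barrier differs most for toluene: by 0.7 kcal/mol, SMD's being the lower.

B: The charges are IAO charges.

A: The labelled atoms are C7, the ring carbon next to the ring nitrogen; O8, the oxygen between the two carbons; C2, the carbon that bears the hydrogen; and N5, the nitrogen that bears the methyl group: C7-N5 forms, C7-O8 breaks, O8-C2 rises to a double bond and C2-N5 drops to a single bond.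

B: Signs aside, the labelled atoms bear about as much charge at the transition state as at the reactant end of the path.

A: Take 100 steps computed alike whose labelled atoms bear about as much charge, signs aside, at the transition state: acetonitrile in the conductor-like model lowers the barrier in 46 of them, leaves it about the same in 36 and raises it in 18; this step is among the 46 with the lower barrier; in SMD acetonitrile lowers this step's barrier.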